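At the reactant end of the path, each partner carries only the bonds of its own drawing. One is `CC[C:6]#[N+:3][O-:8]`: C6 bears an ethyl group and is joined by a triple bond to N3, which carries a formal positive charge, and N3 is joined by a single bond to O8, which carries a formal negative charge. The other is `N#C[C:2]#[C:4]C#N`: a triple bond joins C2 and C4, and each of these two carbons bears a cyano group. The alkyne thus has the same group at both ends, so the two ways of joining the partners lead to one and the same ring.

The step as drawn is `CC[C:6]#[N+:3][O-:8].N#C[C:2]#[C:4]C#N>>CC[c:6]1[n:3][o:8][c:4](C#N)[c:2]1C#N`. As drawn, from left to right, this step is a 1,3-dipolar cycloaddition of a nitrile oxide to an alkyne.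

Two bonds form, C6-C2 and O8-C4. The product `CC[c:6]1[n:3][o:8][c:4](C#N)[c:2]1C#N` holds a five-membered ring. Its atoms, in order round the ring, are C6, N3, O8, C4 and C2, with the ethyl group on C6 and a cyano group on each of C4 and C2. Neither N3 nor O8 has a formal charge in that drawing. The two new bonds are the ones to follow along the path.

The bond orders are of Wiberg's kind, in the IAO basis. Unless something else is named, an energy here is an electronic energy at B3LYP-D3(BJ)/def2-SVP in the gas phase and a barrier is counted from the complex of the two partners. The atoms to watch are the pairs C6 with C2 and O8 with C4: 3% into the stretch of the path in which the bonds change, the electronic energy at B3LYP-D3(BJ)/def2-SVP in the gas phase stands at 8.5 kcal/mol above the complex of the two partners; C6-C2 is 2.57 Å long (bond order 0.07), O8-C4 is 2.43 Å long (0.09).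

Where on the path does the transition state lie? The transition state comes at 30% of the stretch of the path in which the bonds change.

How high does it stand? The climb comes out as a barrier of 13.5 kcal/mol at B3LYP-D3(BJ)/def2-SVP in the gas phase, in electronic energy, above the complex of the two partners, with a barrier of 14.2 kcal/mol at ωB97M-V/def2-TZVP//B3LYP-D3(BJ)/def2-SVP in the gas phase, in electronic energy, above the complex of the two partners beside it.

How far have the two forming bonds come at that point? The two forming bonds have made 20% of their change in bond order at the transition state, on average: by that measure (under 40% early, over 60% late) it is early; where it lies on the way, in per cent of the stretch, is another measure. Along the path the bonds change in one stage.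

Return now to the pairs C6 with C2 and O8 with C4: 96% into the stretch of the path in which the bonds change, the electronic energy at B3LYP-D3(BJ)/def2-SVP in the gas phase stands at 51.4 kcal/mol below the complex of the two partners; C6-C2 is 1.50 Å long (bond order 1.13), O8-C4 is 1.49 Å long (1.02). From the point at 96% of that stretch the energy has 16.8 kcal/mol yet to fall to the minimum at the product end of the path. For the whole step the calculation gives a -68.2 kcal/mol reaction energy at B3LYP-D3(BJ)/def2-SVP in the gas phase, in electronic energy, between the minima at the two ends of the path. B3LYP-D3(BJ)/def2-SVP puts this step's reaction energy too high: on the same geometries ωB97M-V/def2-TZVP gives -78.2 kcal/mol.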